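In `COC[C:7](COC)=[CH:1][CH2:2][N:9]=[N+:3]=[N-:4]>>COC[C:7](COC)([CH:1]=[CH2:2])[N:4]=[N+:3]=[N-:9]`, N4-C7 forms and N9-C2 breaks. The step drawn here, read from left to right, is a [3,3]-sigmatropic shift of an allylic azide (Winstein rearrangement). The reactant, `COC[C:7](=[CH:1][CH2:2][N:9]=[N+:3]=[N-:4])COC`, carries its azide group on a methylene carbon: C2 bears two hydrogens, N9 and C1. C1 bears one hydrogen and is joined by the drawn double bond to C7. C7 holds no hydrogen, and its other two bonds go to methoxymethyl groups, identical as drawn, each attached through its methylene carbon. The three nitrogens form an unbranched chain with N3 at its centre: N9 is the atom attached to carbon, N3 carries the formal positive charge, and N4, the outer nitrogen, carries the formal negative charge. The six reacting atoms lie in an open chain in the reactant, running N4, N3, N9, C2, C1, C7. The new bond N4-C7 joins the two ends of that chain, and N9-C2, in its middle, breaks. In the same step C2-C1 rises to a double bond and C1-C7 drops to a single bond. N9-N3 and N3-N4 are drawn as double bonds on both sides of the arrow. Reactant and product are isomers, and the methoxymethyl groups keep all their drawn bonds. The product, `[CH2:2]=[CH:1][C:7](COC)(COC)[N:4]=[N+:3]=[N-:9]`, has a vinyl group made of C1 and C2 on C7, and its azide group stands on C7 through N4: C7 is a quaternary carbon, C2 a terminal methylene carbon, and N9 the outer nitrogen with the formal negative charge. The geometries come from B3LYP-D3(BJ)/def2-SVP; the barriers, electronic energies in the gas phase, count from the reactant at its lowest located minimum. 24.3 kcal/mol at B3LYP-D3(BJ)/def2-SVP, 21.8 kcal/mol at B3LYP-D3(BJ)/def2-TZVP: this step's barrier moves by -2.5 kcal/mol between the two. Its class, 54 steps computed alike, has a median of -2.3 kcal/mol for that change, with eight of ten from -2.6 kcal/mol to -1.6 kcal/mol: this step lies inside that span. In eight of ten or more of these steps the class's median, added to the barrier at B3LYP-D3(BJ)/def2-SVP, gave the barrier at B3LYP-D3(BJ)/def2-TZVP to within 0.7 kcal/mol: on a next step of the class computed alike allow for that much. This step's own sum, 22.0 kcal/mol, misses its barrier at B3LYP-D3(BJ)/def2-TZVP by 0.2 kcal/mol: within the allowance; taken as it is, the barrier at B3LYP-D3(BJ)/def2-SVP misses that at B3LYP-D3(BJ)/def2-TZVP by 2.5 kcal/mol; this step is one of the 54 steps counted.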